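`[H]/[N:5]=[CH:1]/[N:2]=[C:6]=O.N=[CH2:9]`

Six atoms make up the ring in which the bonds change at the saddle point: C9, H9, N5, C1, N2 and C6. One partner is `[H]/[N:5]=[CH:1]/[N:2]=[C:6]=O`, a chain that begins at the imine nitrogen N5, runs through C1 and N2, and ends at the isocyanate carbon C6. The other partner is `N=[CH2:9]`, whose carbon C9 carries the hydrogen H9.

Read off the drawn structures, the step goes like this. C6-C9 forms, joining the two molecules. C9-H9 breaks, and N5-H9 forms, so the hydrogen passes from carbon to the nitrogen at the other end of the chain. Inside the chain, N5-C1 drops to a single bond, C1-N2 rises to a double bond, and C6-N2 drops to a single bond. The product is `[H]/N=[CH:9]\[C:6](=O)/[N:2]=[CH:1]\[NH2:5]`, an open chain in which N5 has become an amino group.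

Before any energy comes the convention: energies are given in electronic energy at B3LYP-D3(BJ)/def2-SVP in the gas phase, unless something else is named, and a barrier is counted from the separated molecules. The saddle point and the minima on both sides were optimised at that same level, and every other level is a single point on those structures.

How high is the barrier at each of the levels? For this saddle point, with the saddle point and the minima on both sides kept as optimised at B3LYP-D3(BJ)/def2-SVP, the barrier in electronic energy above the separated molecules in the gas phase comes to 34.1 kcal/mol at B3LYP-D3(BJ)/def2-SVP, 38.9 kcal/mol at B3LYP/def2-SVP, 40.3 kcal/mol at M06-2X/def2-TZVP and 40.4 kcal/mol at ωB97M-V/def2-TZVP.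

How does each of the three other levels stand against the geometry's own level? Taking away the dispersion term, going from B3LYP-D3(BJ)/def2-SVP to B3LYP/def2-SVP//B3LYP-D3(BJ)/def2-SVP, in electronic energy in the gas phase, raises the barrier, counted from the separated molecules, by 4.9 kcal/mol. Next in line, going from B3LYP-D3(BJ)/def2-SVP to M06-2X/def2-TZVP//B3LYP-D3(BJ)/def2-SVP, in electronic energy in the gas phase, raises the barrier, counted from the separated molecules, by 6.3 kcal/mol. For the remaining level, going from B3LYP-D3(BJ)/def2-SVP to ωB97M-V/def2-TZVP//B3LYP-D3(BJ)/def2-SVP, in electronic energy in the gas phase, raises the barrier, counted from the separated molecules, by 6.3 kcal/mol.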